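I start with the groups on the reacting atoms. All four members share one partner, `CC(C)/[CH:4]=[N+:3](\C)[CH2-:1]`. C1 is a methylene end with a formal negative charge. N3 carries a methyl group and a formal positive charge. C4 carries a hydrogen and an isopropyl group, and it is double-bonded to N3. That gives me three atoms in a row, C1, N3 and C4, with the isopropyl group on one end of the row.

The other partner is an alkyne with one hydrogen. I take the methoxy case: `CO[C:8]#[CH:9]`. C9 bears the hydrogen. C8 bears the methoxy group, joined through its oxygen. Now I write the whole change down: `CC(C)/[CH:4]=[N+:3](\C)[CH2-:1].CO[C:8]#[CH:9]>>CO[C:8]1=[CH:9][CH2:1][N:3](C)[C@H:4]1C(C)C`.

Two bonds form, C4-C8 and C1-C9. C4-N3 drops to a single bond. C8-C9 is triple on the left of the arrow and double on the right. The formal charges are gone in the product. I count the ring of the product: N3, C1, C9, C8, C4. That makes five atoms. C1 ends as a ring methylene bonded to N3 and C9. C4 ends bonded to N3, C8, the isopropyl group and its hydrogen. N3 keeps its methyl group.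

At the transition state the reacting atoms form a ring of five atoms in each of the four members. I commit to that frame: one drawn step, two new bonds, one new ring.

What differs? Only the group on C8. The other three alkynes are `[CH:9]#[C:8]Cl` for the chloro member, `[CH:9]#[C:8]Br` for the bromo member and `[CH:9]#[C:8]C` for the methyl member. The varied group sits directly on a reacting atom. Its carbon is the one that bonds to C4. In the product it stands on the ring neighbour of the isopropyl-bearing carbon, as in `CC(C)[C@@H:4]1[C:8](Cl)=[CH:9][CH2:1][N:3]1C`. C9 keeps its hydrogen in every member and joins C1.

I group the members by the atom attached to C8. The chloro member and the bromo member put a halogen there. The methoxy member puts an oxygen there. The methyl member puts a carbon there.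

What could one say from the drawings alone? The forecaster reasoned that the partner with C1 would be rich in electrons. The forecaster reasoned that the barrier would then depend on how low the alkyne could bring its empty orbital. The forecaster thought that a halogen on C8 would pull electron density and lower that orbital. The forecaster expected that bromine would do this more effectively than chlorine. The forecaster argued that bromine would also stabilise partial negative charge on C8. A methyl group should be a weak donor and should raise the accepting orbital a little. A methoxy group should be a much stronger donor, and its oxygen lone pair should raise that orbital further. The forecaster expected that the barriers would climb from the bromo member to the chloro member, then the methyl member, then the methoxy member.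

I need energies now. Energies are given in electronic energy at ωB97M-V/def2-TZVP//B3LYP-D3(BJ)/def2-SVP in the gas phase and a barrier is counted from the separated molecules, unless something else is named.

How high is each climb? The blind forecast that the barriers would rise in the order the bromo member, the chloro member, the methyl member and the methoxy member does not hold: in rising order of the barrier in electronic energy above the separated molecules at ωB97M-V/def2-TZVP//B3LYP-D3(BJ)/def2-SVP in the gas phase: the bromo member, -2.2 kcal/mol, and the methoxy member, -2.0 kcal/mol, and the chloro member, -1.7 kcal/mol, about the same; the methyl member, 1.1 kcal/mol. Across the four members the calculation has a range of 3.3 kcal/mol between the lowest and the highest value of the barrier in electronic energy above the separated molecules at ωB97M-V/def2-TZVP//B3LYP-D3(BJ)/def2-SVP in the gas phase in the series.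

I want a second quantity to set beside those barriers. I try the reaction energy. In rising order of the reaction energy in electronic energy between the separate, relaxed molecules of the two sides at ωB97M-V/def2-TZVP//B3LYP-D3(BJ)/def2-SVP in the gas phase: the methoxy member, -103.9 kcal/mol; the chloro member, -100.4 kcal/mol, and the bromo member, -99.5 kcal/mol, about the same; the methyl member, -91.6 kcal/mol.

Next I go to the geometry of the saddle point. I begin with the bond that reaches the carbon bearing the varied group. In rising order of the length of C4-C8 at the transition state: the methoxy member, 2.62 Å; the methyl member, 2.67 Å; the chloro member, 2.73 Å; the bromo member, 2.79 Å.

Now I bring in the other forming bond, member by member. C1-C9 at the transition state of the methoxy member, 2.74 Å, is longer than C4-C8, 2.62 Å. The two halogen cases come next: C1-C9 at the transition state of the chloro member, 2.69 Å, is shorter than C4-C8, 2.73 Å, and C1-C9 at the transition state of the bromo member, 2.72 Å, is shorter than C4-C8, 2.79 Å. Then the methyl case: C4-C8 at the transition state of the methyl member, 2.67 Å, is longer than C1-C9, 2.47 Å.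

Distances are one measure. I switch to bond orders now. Bond orders are Wiberg bond orders in the IAO basis, at B3LYP-D3(BJ)/def2-SVP.

Where on the path does the saddle point stand? The transition state is early in all four members. How far have the forming bonds come in each member? On average the two forming bonds stand at 12% of their change in bond order at the transition state of the methoxy member, and on average the two forming bonds stand at 12% of their change in bond order at the transition state of the chloro member. On average the two forming bonds stand at 11% of their change in bond order at the transition state of the bromo member, and on average the two forming bonds stand at 18% of their change in bond order at the transition state of the methyl member.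

How evenly do the two forming bonds change? The calculation assigns a synchronicity of 0.94 at the transition state of the methoxy member, a synchronicity of 0.95 at the transition state of the chloro member and a synchronicity of 0.96 at the transition state of the bromo member. The methyl case comes with a synchronicity of 0.95 at the transition state of the methyl member.

I finish bond by bond. C4-C8 and C1-C9 are about equally far along at the transition state of the methoxy member. At the transition state of the chloro member, C4-C8 and C1-C9 are about equally far along, and C4-C8 and C1-C9 are about equally far along at the transition state of the bromo member.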